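We begin with the bonds that change, and we write the whole step on the board: `[Au+:2]<-1(<-[C:1](C)#[C:5]1c1c(c(c2nc(N)c3c(c2c1)c1cc(OC)c(cc1nc3)F)C)[NH2:3])<-[C:4]1N(C=CN1C(C)C)C(C)C>>[Au:2](<-[C:4]1N(C(C)C)C=CN1C(C)C)[C:5]1c2c(c(c3nc(c4c(c3c2)c2cc(OC)c(F)cc2nc4)N)C)[NH2+:3][C:1]=1C`. By the drawing, C1-N3 forms, and Au2-C1 breaks. Now we read what sits on the metal: Au2 holds the carbene through C4 and the alkyne through C1 and C5. The ligands on Au2 at the start include a diisopropyl imidazolylidene carbene. An arrow marks a ligand atom that lends electrons to the metal, and neighbouring carbons with arrows are held side-on as one unit. Behind both geometries and energies stands OrbMol v2 (a neural network potential). We note that C1 carries a methyl group, while C5 carries a fused aromatic system with the amino nitrogen N3 on the ring carbon next door. The system holds one positive charge in all, and no counterion was included. The step is the closure of a five-membered ring by a neighbouring heteroatom on a gold-bound alkyne. In the drawn end, N3 is bonded to C1, Au2 stays on C5, and the new ring holds N3, C1 and C5 together with the arene carbons between them.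

The forecaster had the drawing, the kind of step, the method and a note on the starting form, and no number. The forecaster judged the carbene a strong donor that makes the metal a somewhat gentler activator of the alkyne, with its isopropyl arms no obstacle to the closure. It expected gold to sit side-on over C1 and C5, probably a little nearer C5, and reasoned that N3 reaches C1 only once the metal slips fully onto C5, leaving a vinyl gold unit. It judged that attack costs the amine the conjugation of its lone pair with the fused heteroaromatic ring, and that the closure forces an awkward approach with the alkyne bending inside the ring. It reasoned that the methyl on C1 adds only slight hindrance and helps by stabilising positive charge there. From this it expected a moderate barrier and a fairly central saddle. It also reasoned that the product trades a carbon-carbon pi bond for a carbon-nitrogen sigma bond and a strong gold-carbon sigma bond but leaves the charge on an ammonium nitrogen with nothing to take the proton, and it therefore expected the net change to be only mildly downhill.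

Now we turn to what the calculation finds. Where does the new bond stand? At the saddle point C1-N3 is 2.33 Å, in the product form 1.53 Å. The guess for C1-N3 in the transition state, 2.02 Å, ended up 0.31 Å too short. What about the contact that goes? Au2-C1 is 2.22 Å in the reactant form, 2.74 Å at the saddle point and 3.10 Å in the product form. On Au2-C1 at the transition state the forecaster gave 2.70 Å, which is 0.04 Å too short. Does the metal travel onto C5? At the transition state Au2-C5 stands at 2.09 Å; it is 2.24 Å in the reactant form and 2.05 Å in the product form. The angle Au2-C5-C1 moves from 73° in the reactant form to 107° at the saddle and to 132° in the product form. What happens to the alkyne itself? C5-C1 moves from 1.23 Å through 1.26 Å in the transition structure to 1.33 Å. And the carbene on the far side of the metal? In the reactant form Au2-C4 is 2.04 Å, at the transition state 2.04 Å, in the product form 2.06 Å, and at the transition state the angle C4-Au2-C5 is 173°, in the product form 174°.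

We move on to the energies. OrbMol v2 aims to copy ωB97M-V/def2-TZVPD, and a small network trained at this level on like steps corrected the electronic energies. The electronic energies hold no zero-point energy. Barriers are counted from the starting minimum, as gas-phase electronic energy. We read off a 13.0 kcal/mol barrier. One starting conformer lies behind the barrier. The guess of 14.0 kcal/mol for the barrier was 1.0 kcal/mol too high. The step ends 8.8 kcal/mol below its start. That leaves us with a return barrier of 21.8 kcal/mol. For end minus start the guess was -4.0 kcal/mol, 4.8 kcal/mol too high.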